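`CO[B:1](OC)[CH2:4][CH:3]=[CH2:8].CC[CH:5]=[O:9]`

The boron atom B1 carries two methoxy groups and one allyl chain, and the chain is bonded to B1 through its methylene carbon C4. Next to C4 stands C3, which is double-bonded to the terminal methylene carbon C8. The other partner is propanal: its carbonyl carbon C5 carries an ethyl group and a hydrogen, and its oxygen O9 is bonded to C5 alone. The reaction as drawn is `CO[B:1](OC)[CH2:4][CH:3]=[CH2:8].CC[CH:5]=[O:9]>>CC[C@@H:5]([CH2:8][CH:3]=[CH2:4])[O:9][B:1](OC)OC`.

Going through the product atom by atom tells you what has to change. O9 is now bonded to B1, so B1-O9 is a new bond, and boron ends up with three oxygens around it: O9 and the two methoxy oxygens. C5 is now bonded to C8, so C8-C5 is a new bond too, and O9-C5 drops to a single bond. C4 has lost its boron: C4-B1 breaks. The double bond has changed place along the chain: C3-C4 rises to a double bond and C8-C3 drops to a single bond. So two bonds form and one breaks, all in the same step, and the allyl chain reaches C5 through the end opposite to the one that held boron. C4, which held boron, ends up as the terminal methylene of a new alkene. In the product C5 bears four different groups, namely the ethyl group, a hydrogen, O9 and C8, so it is a stereocentre, and the product is drawn as one of its two mirror forms. Neither side carries a formal charge as drawn. Walking round the reacting atoms gives B1, C4, C3, C8, C5, O9 and back to B1, and at the transition state these six form a ring, in the shape of a chair.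

No structure was relaxed in a solvent: each number there rests on single points at the gas-phase geometries and is set against the gas phase; energies are electronic, at B3LYP-D3(BJ)/def2-SVP, the barrier counted from the complex of the two partners; 0.5 kcal/mol or less counts as about the same. The calculation finds a barrier of 8.3 kcal/mol in the gas phase for this allyl transfer. The ethyl group on C5 and the two methoxy groups on B1 stand outside the six reacting atoms. Acetonitrile lowers the barrier by 1.1 kcal/mol in the conductor-like model and lowers it by 1.0 kcal/mol in SMD. Both methoxy groups stay on B1 from reactant to product. Toluene lowers the barrier by 0.6 kcal/mol in the conductor-like model and lowers it by 0.3 kcal/mol in SMD: the second counts as about the same as in the gas phase. Acetonitrile and toluene leave the barrier about where the other does, 0.5 kcal/mol apart, both in the conductor-like model. Charges are IAO charges. The labelled atoms are B1, C4, C3, C8, C5 and O9 as drawn: at them C8-C5 and B1-O9 form, C4-B1 breaks, C3-C4 rises to a double bond, and C8-C3 and O9-C5 drop to single bonds. At the transition state the labelled atoms bear 0.20 e less charge, signs aside, than at the reactant end of the path. Take 100 steps computed alike whose labelled atoms bear over 0.10 e less charge, signs aside, at the transition state: acetonitrile in the conductor-like model lowers the barrier in 31 of them, leaves it about the same in 38 and raises it in 31; this step is among the 31 with the lower barrier; in SMD acetonitrile lowers this step's barrier.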